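`FC(F)(F)c1cccc(-[c:1]2[n:2][n:9][cH:10][n:4][n:7]2)c1.C[C:3]#[CH:8]>>C[C:3]1=[CH:8][C@:1]2(c3cccc(C(F)(F)F)c3)[N:2]=[N:9][C@H:10]1[N:4]=[N:7]2`

`FC(F)(F)c1cccc(-[c:1]2[n:2][n:9][cH:10][n:4][n:7]2)c1.CO[C:3]#[CH:8]>>CO[C:3]1=[CH:8][C@:1]2(c3cccc(C(F)(F)F)c3)[N:2]=[N:9][C@H:10]1[N:4]=[N:7]2`

Read from left to right, both reactions drawn here are of one class: each is a Diels-Alder reaction of an azine with an alkyne.

The two structures differ at a single place: the group on C3 of the alkyne is a methyl group in the methyl member and a methoxy group, joined through its oxygen, in the methoxy member. That group sits directly on a reacting atom: C3 takes one of the two new bonds. The other alkyne carbon, C8, bears hydrogen. The azine is the same in both members: a tetrazine, a six-membered ring of four nitrogen and two carbon atoms. Its carbon C1 carries a phenyl ring with a trifluoromethyl group in the meta position, and its carbon C10 carries hydrogen. The alkyne adds across the ring from C1 to C10: C1-C8 forms and C10-C3 forms. No bond breaks as drawn. C8-C3, triple in the alkyne, is drawn double in the product. C1-N2, C1-N7, N9-C10 and N4-C10 each drop to a single bond, and N2-N9 and N7-N4 each rise to a double bond. Each product is a bridged bicycle with C1 and C10 as bridgeheads, linked by the bridges C8-C3, N2-N9 and N7-N4. The phenyl ring stays on C1, and the methyl or methoxy group stays on C3, next to C10.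

The zero of both barriers is the separated molecules; all barriers here are electronic energies from one level, B3LYP-D3(BJ)/def2-SVP; no lower barrier is named where the two lie within 1.0 kcal/mol; no structure is optimised anew in the solvent model: the geometries are the gas-phase ones. In the gas phase one finds a barrier of 14.3 kcal/mol for the methyl member and of 12.7 kcal/mol for the methoxy member, a gap of 1.6 kcal/mol with the methoxy member as the lower. The methyl member's barrier stands at 14.6 kcal/mol and the methoxy member's at 14.0 kcal/mol in a conductor-like polarizable continuum model of acetonitrile; the gap, 0.6 kcal/mol, is too close to call. Set against the gas phase, the conductor-like model of acetonitrile moves the methyl member's barrier by +0.3 kcal/mol and the methoxy member's by +1.3 kcal/mol: the gap (the methoxy member's barrier less the methyl member's) goes from -1.6 kcal/mol to -0.6 kcal/mol and so moves by 1.0 kcal/mol. For the 100 pairs counted in this class, which 84 reactions make up, barriers move by 0.3 kcal/mol in the median, gaps by 0.4 kcal/mol, each taken without its sign; in eight of ten pairs the gap moves by 0.9 kcal/mol at most; of the 46 pairs whose gap is called in the gas phase, the order in the conductor-like model of acetonitrile is the same in 33, the reverse in 1 and too close to call in 12; the class's count takes in this pair too. If a further pair of this class is in question, carry the gap over from the gas phase to the conductor-like model of acetonitrile unchanged and allow 0.9 kcal/mol, which covers eight cases of ten; the barriers themselves move no further in this class: 0.3 kcal/mol in the median against 0.4 kcal/mol; none of these numbers says how accurate the continuum model is. With 1.0 kcal/mol, the move of this pair's gap lies beyond the allowance of 0.9 kcal/mol; the order of the two is called in the gas phase and too close to call in the conductor-like model of acetonitrile.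

How often such an estimate holds was counted on some computed cases of the class; for further cases it may hold less often.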